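Take the drawing first: `COC(=O)C[S:3]C.CC(C)[C:8](=[O:6])[O:2][OH:1]>>COC(=O)C[S@:3](C)=[O:1].CC(C)[C:8]([OH:6])=[O:2]`. S3 carries a methyl group and a methylene that bears the ester group. O1 holds H1 at the end of the peroxide chain, and O2 links it to C8, which carries the isopropyl group and the carbonyl oxygen O6. The step drawn here, read from left to right, is an oxidation of a sulfide or thiophene at sulfur by a peracid.

Which bonds change? S3-O1 forms, O1-O2 breaks, O1-H1 breaks and H1-O6 forms, while O2-C8 gains double-bond character and C8-O6 drops to a single bond.

What would you expect from these structures? The forecaster pictured one cyclic transition structure. S3 should attack O1 along the line of the O1-O2 bond, and H1 should pass to O6. The forecaster reasoned that the ester group would pull density away from S3. That should make S3 a poorer nucleophile and put the barrier a little above that of a simple dialkyl sulfide. The forecaster thought the isopropyl group would do little either way. The forecaster reasoned that trading the weak oxygen-oxygen bond for a strong sulfur-oxygen bond would make the step downhill. It expected the ester group to change this little, since it should weaken sulfide and sulfoxide in parallel.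

How high is the barrier? One convention comes before any number: barriers are counted from the separated molecules; unless something else is named they are given in electronic energy, in the gas phase, at ωB97M-V/def2-TZVP//B3LYP-D3(BJ)/def2-SVP. For this saddle point the calculation finds a barrier in electronic energy above the separated molecules at ωB97M-V/def2-TZVP//B3LYP-D3(BJ)/def2-SVP in the gas phase that comes to 14.8 kcal/mol. The blind forecast of 16.0 kcal/mol for the barrier in electronic energy above the separated molecules at ωB97M-V/def2-TZVP//B3LYP-D3(BJ)/def2-SVP in the gas phase was 1.2 kcal/mol too high, which counts as a hit.

Now walk through the kinds of energy. Zero-point energy gives a barrier in electronic energy with zero-point energy above the separated molecules at ωB97M-V/def2-TZVP//B3LYP-D3(BJ)/def2-SVP in the gas phase that comes to 14.8 kcal/mol. Enthalpy comes next, with a barrier in enthalpy above the separated molecules at ωB97M-V/def2-TZVP//B3LYP-D3(BJ)/def2-SVP in the gas phase that comes to 14.7 kcal/mol. What about free energy? The climb comes out as a barrier in free energy (harmonic, 1 atm) above the separated molecules at ωB97M-V/def2-TZVP//B3LYP-D3(BJ)/def2-SVP in the gas phase that comes to 27.7 kcal/mol. With the low modes treated separately, the computed value is a barrier in free energy (low modes after Grimme, 1 atm) above the separated molecules at ωB97M-V/def2-TZVP//B3LYP-D3(BJ)/def2-SVP in the gas phase that comes to 28.6 kcal/mol.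

The standard state of a free energy says at which concentration every molecule is taken to be present, and for dissolved molecules that is the molar scale rather than a gas pressure. The harmonic treatment then gives a barrier in free energy (harmonic, 1 M) above the separated molecules at ωB97M-V/def2-TZVP//B3LYP-D3(BJ)/def2-SVP in the gas phase that comes to 25.8 kcal/mol. The low-mode treatment gives a barrier in free energy (low modes after Grimme, 1 M) above the separated molecules at ωB97M-V/def2-TZVP//B3LYP-D3(BJ)/def2-SVP in the gas phase that comes to 26.7 kcal/mol.

From where do you count? The calculation also has a barrier in electronic energy above the complex of the two partners at ωB97M-V/def2-TZVP//B3LYP-D3(BJ)/def2-SVP in the gas phase that comes to 22.4 kcal/mol. The free-energy counterpart is a barrier in free energy (harmonic, 1 M) above the complex of the two partners at ωB97M-V/def2-TZVP//B3LYP-D3(BJ)/def2-SVP in the gas phase that comes to 22.0 kcal/mol. How far apart do the two zeros lie? Counted from the complex of the two partners the barrier in electronic energy at B3LYP-D3(BJ)/def2-SVP in the gas phase is 12.4 kcal/mol higher than counted from the separated molecules. Keep basis-set superposition in mind: with a double-zeta basis, partners that sit close use each other's basis functions, so the complex and the saddle point both come out a few kcal/mol too low relative to the separated molecules.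

Where does the step lead? The path ends with a reaction energy in electronic energy between the minima at the two ends of the path at ωB97M-V/def2-TZVP//B3LYP-D3(BJ)/def2-SVP in the gas phase that comes to -48.7 kcal/mol. Its minima also give a reaction energy in electronic energy between the minima at the two ends of the path at B3LYP-D3(BJ)/def2-SVP in the gas phase that comes to -38.1 kcal/mol. The separated molecules show a reaction energy in electronic energy between the separate, relaxed molecules of the two sides at ωB97M-V/def2-TZVP//B3LYP-D3(BJ)/def2-SVP in the gas phase that comes to -42.8 kcal/mol. The blind forecast of -57.0 kcal/mol for the reaction energy in electronic energy between the separate, relaxed molecules of the two sides at ωB97M-V/def2-TZVP//B3LYP-D3(BJ)/def2-SVP in the gas phase was 14.2 kcal/mol too low.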